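Let me read the groups off the drawing: `F[C:8]([CH:5]=[CH2:2])=[CH2:3].Fc1c(F)c(F)c(C[CH:9]=[O:4])c(F)c1F>>Fc1c(F)c(F)c(C[C@@H:9]2[CH2:3][C:8](F)=[CH:5][CH2:2][O:4]2)c(F)c1F`. Fluorine sits on C8, an inner carbon of the diene. C3 and C2 are its two methylene ends, and C5 carries one hydrogen. On the other partner, C9 is the aldehyde carbon, double-bonded to O4. A methylene group joins C9 to a benzene ring with five fluorine atoms.

The step drawn here, read from left to right, is a hetero-Diels-Alder reaction of a diene with a heterodienophile.

I commit to the bonds. C3-C9 forms. C2-O4 forms. C8-C5 rises to a double bond. C3-C8 drops to a single bond, and so do C5-C2 and C9-O4. At the saddle point the reacting atoms form a ring of six atoms, and its shape is exo. The saddle point and the minima on both sides were optimised at B3LYP-D3(BJ)/def2-SVP.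

Two questions are open. How high is the barrier? How far does that number differ from level to level?

I fix the convention: unless something else is named, an energy here is an electronic energy at B3LYP-D3(BJ)/def2-SVP in the gas phase and a barrier is counted from the separated molecules. On that footing the calculation gives a barrier that comes to 19.2 kcal/mol in electronic energy above the separated molecules at B3LYP-D3(BJ)/def2-SVP in the gas phase. Now the single points on those same structures. I begin with one functional and get a barrier that comes to 26.2 kcal/mol in electronic energy above the separated molecules at B3LYP/6-31G(d)//B3LYP-D3(BJ)/def2-SVP in the gas phase. I keep that functional, swap the basis set and find a barrier that comes to 27.5 kcal/mol in electronic energy above the separated molecules at B3LYP/def2-SVP//B3LYP-D3(BJ)/def2-SVP in the gas phase. With the dispersion term back in and another basis set, I have a barrier that comes to 22.8 kcal/mol in electronic energy above the separated molecules at B3LYP-D3(BJ)/def2-TZVP//B3LYP-D3(BJ)/def2-SVP in the gas phase. Then I move to a second functional, which brings a barrier that comes to 22.4 kcal/mol in electronic energy above the separated molecules at ωB97X-D/def2-SVP//B3LYP-D3(BJ)/def2-SVP in the gas phase. That functional with a further basis set brings a barrier that comes to 24.0 kcal/mol in electronic energy above the separated molecules at ωB97X-D/6-311+G(d,p)//B3LYP-D3(BJ)/def2-SVP in the gas phase.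

Now the other end of the step. What separates the two sides? I take the levels in the same order. The structures yield a reaction energy of -28.1 kcal/mol in electronic energy between the separate, relaxed molecules of the two sides at B3LYP-D3(BJ)/def2-SVP in the gas phase. Next comes a reaction energy of -22.1 kcal/mol in electronic energy between the separate, relaxed molecules of the two sides at B3LYP/6-31G(d)//B3LYP-D3(BJ)/def2-SVP in the gas phase. Then I note a reaction energy of -22.0 kcal/mol in electronic energy between the separate, relaxed molecules of the two sides at B3LYP/def2-SVP//B3LYP-D3(BJ)/def2-SVP in the gas phase. After it stands a reaction energy of -21.6 kcal/mol in electronic energy between the separate, relaxed molecules of the two sides at B3LYP-D3(BJ)/def2-TZVP//B3LYP-D3(BJ)/def2-SVP in the gas phase. The second functional brings a reaction energy of -33.9 kcal/mol in electronic energy between the separate, relaxed molecules of the two sides at ωB97X-D/def2-SVP//B3LYP-D3(BJ)/def2-SVP in the gas phase. Its further basis set brings a reaction energy of -28.8 kcal/mol in electronic energy between the separate, relaxed molecules of the two sides at ωB97X-D/6-311+G(d,p)//B3LYP-D3(BJ)/def2-SVP in the gas phase.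

Back to the barrier, and now I set each level against the one that found the geometry. Set against B3LYP-D3(BJ)/def2-SVP, B3LYP/6-31G(d)//B3LYP-D3(BJ)/def2-SVP raises the barrier, counted from the separated molecules, by 7.0 kcal/mol; both barriers are in electronic energy in the gas phase. The dispersion term has its own entry: at B3LYP-D3(BJ)/def2-SVP, in electronic energy, the D3(BJ) dispersion term lowers the barrier, counted from the separated molecules, by 8.3 kcal/mol. I go on to the next level: set against B3LYP-D3(BJ)/def2-SVP, B3LYP-D3(BJ)/def2-TZVP//B3LYP-D3(BJ)/def2-SVP raises the barrier, counted from the separated molecules, by 3.6 kcal/mol; both barriers are in electronic energy in the gas phase. Now the second functional: set against B3LYP-D3(BJ)/def2-SVP, ωB97X-D/def2-SVP//B3LYP-D3(BJ)/def2-SVP raises the barrier, counted from the separated molecules, by 3.2 kcal/mol; both barriers are in electronic energy in the gas phase. I finish with its further basis set: set against B3LYP-D3(BJ)/def2-SVP, ωB97X-D/6-311+G(d,p)//B3LYP-D3(BJ)/def2-SVP raises the barrier, counted from the separated molecules, by 4.8 kcal/mol; both barriers are in electronic energy in the gas phase.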